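`COc1ccc([C:4]2=[CH:6][CH2:2][S:1][CH:7]=[CH:5]2)cc1`

Reading the drawing first: the para-methoxyphenyl group stands on C4, C2 is a ring methylene with two hydrogens, and C5, C6 and C7 each bear one hydrogen. The step as drawn: `COc1ccc([C:4]2=[CH:6][CH2:2][S:1][CH:7]=[CH:5]2)cc1>>COc1ccc(/[C:4]([CH:6]=[CH2:2])=[CH:5]/[CH:7]=[S:1])cc1`. As drawn, from left to right, this step is a six-electron ring opening of a 2H-thiopyran, in which the bond from sulfur to the saturated ring carbon breaks, to an open-chain thiocarbonyl compound with a cis middle double bond. The left side is a six-membered sulfur heterocycle with two ring double bonds. Its atoms run S1, C2, C6, C4, C5, C7 and back to S1, with the double bonds at C6-C4 and C5-C7, and S1 holds single bonds to C2 and C7. The right side is an unbranched chain of six atoms, with C2 at one end and S1 at the other. S1-C2 breaks, and no bond forms between atoms that are unconnected on the left. Every other change is a change of bond type along the chain. S1-C7 rises to a double bond, and C7 is then a thiocarbonyl carbon with one hydrogen. S1 has C7 as its one partner on the right. C2-C6 rises to a double bond, and C2 is then a methylene end. C4-C5 rises to a double bond. C6-C4 drops to a single bond, and C5-C7 drops to a single bond. All energies are electronic energies in the gas phase; by reaction energy is meant the difference between the reactant and the product, each at its lowest located minimum; the two levels differ in how the energy is computed, not in the structures: the geometries are those of B3LYP-D3(BJ)/def2-SVP. This step's reaction energy reads 12.1 kcal/mol at B3LYP/def2-SVP and 13.4 kcal/mol at B3LYP-D3(BJ)/def2-SVP: the reaction energy shifts by +1.3 kcal/mol. Among the 290 steps counted for this class, the same change of level shifts the reaction energy by +2.7 kcal/mol in the median, by +1.4 kcal/mol to +4.0 kcal/mol in eight of ten; this step is among those counted and lies under that span. For a further step of this class, add 2.7 kcal/mol to the value at B3LYP/def2-SVP, and the result estimates that step's reaction energy at B3LYP-D3(BJ)/def2-SVP, allowing 1.3 kcal/mol (how far that span reaches from its median); the margin is on the shift between the two levels alone, not on how accurate either level is. Worked on this step, 12.1 kcal/mol plus 2.7 kcal/mol makes 14.8 kcal/mol; the value computed at B3LYP-D3(BJ)/def2-SVP is 13.4 kcal/mol, a gap of 1.4 kcal/mol, outside the margin.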